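On any drawing I start with what sits on the carbon that reacts. In `C[CH2:4]ON`, C4 carries a methyl group, an oxygen that is bonded in turn to a nitrogen, and, among its hydrogens, H4. In `[O:2]=[CH2:3]`, C3 is double-bonded to O2 and otherwise bears two hydrogens. Neither molecule has a formal charge. The step as drawn is `C[CH2:4]ON.[O:2]=[CH2:3]>>C[CH:4](ON)[CH2:3][OH:2]`. Reading across the arrow, C4-H4 breaks, C4-C3 forms, O2-H4 forms, and C3-O2 drops to a single bond, all in the same step. The product keeps the oxygen-nitrogen chain on C4 and gains a hydroxyl group on C3. At the saddle point the reacting atoms form a ring of four atoms: C4, C3, O2 and H4.

The saddle point and the minima on both sides were optimised at B3LYP-D3(BJ)/def2-SVP, and every other level used here is a single point on those geometries. How high is this saddle point, and what do the other levels give for the same structures? What follows is electronic energy at B3LYP-D3(BJ)/def2-SVP in the gas phase wherever nothing else is named, with each barrier counted from the separated molecules. For the step as drawn, the calculation finds a barrier of 71.9 kcal/mol in electronic energy above the separated molecules at B3LYP-D3(BJ)/def2-SVP in the gas phase.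

Next comes the same functional and basis set with the dispersion term taken off. The saddle point then shows a barrier of 76.1 kcal/mol in electronic energy above the separated molecules at B3LYP/def2-SVP//B3LYP-D3(BJ)/def2-SVP in the gas phase. After that comes a different functional on a different basis set. Single points on the same structures give a barrier of 73.1 kcal/mol in electronic energy above the separated molecules at M06-2X/def2-TZVP//B3LYP-D3(BJ)/def2-SVP in the gas phase.

That leaves the shifts, taken in the same order and each set against the geometry's own level. What does the dispersion term do to this barrier? At B3LYP-D3(BJ)/def2-SVP, in electronic energy, the D3(BJ) dispersion term lowers the barrier, counted from the separated molecules, by 4.1 kcal/mol. And what separates the last level from the geometry's own? Going from B3LYP-D3(BJ)/def2-SVP to M06-2X/def2-TZVP//B3LYP-D3(BJ)/def2-SVP, in electronic energy in the gas phase, raises the barrier, counted from the separated molecules, by 1.2 kcal/mol.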